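Student: How high is the barrier when `CN(CO)C(N)=O` splits into `C=NC` and `NC(=O)O`, and what does the transition state look like?

Tutor: Let us begin with what a forecaster could see before any number existed. It had the drawn structures, the list of bonds that change, and the method to be used. It had no energy, no length and no bond order. The labelled reaction is `C[N:3]([C:4](N)=O)[CH2:1][OH:7]>>C[N:3]=[CH2:1].N[C:4](=O)[OH:7]`. Reading it off the drawing, the hydroxyl oxygen O7 leaves the methylene carbon C1 and ends up on the carbonyl carbon C4. The bond C1-O7 breaks, the bond C4-O7 forms, and the bond N3-C4 breaks. The bond C1-N3 rises to a double bond in the imine. The reacting atoms O7, C1, N3 and C4 close a ring of four atoms at the transition state.

From this the forecaster reasoned that a shift through four centres would have poor orbital alignment and should be costly. It reasoned that the urea nitrogen would resist giving up its bond to the carbonyl carbon, and that this carbon should be only moderately open to attack by the incoming oxygen. It thought that the lone pair on nitrogen would help to push the oxygen off the methylene carbon. The forecaster expected the products to lie close in energy to the reactant. For the geometry, the forecaster pictured an oxygen transfer that would be roughly symmetric, with the breaking and the forming bond to oxygen expected at the same stretched distance. The forecaster concluded that the transition state should be central.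

Now to the optimised geometries, starting with the bond that forms. The saddle point has C4-O7 at 1.68 Å at the transition state, and the same bond ends as C4-O7 at 1.34 Å at the product end of the path. The blind forecast of 1.95 Å for C4-O7 at the transition state is 0.27 Å longer than the calculated value. The breaking bond to oxygen starts as C1-O7 at 1.40 Å at the reactant end of the path and reaches C1-O7 at 1.89 Å at the transition state. On this distance, the forecast of 1.95 Å for C1-O7 is 0.06 Å longer than the calculated value and counts as a hit. The third bond of the ring goes from N3-C4 at 1.39 Å at the reactant end of the path to N3-C4 at 1.78 Å at the transition state.

How far have the bonds come at that point? A word on definitions: bond orders are Wiberg bond orders in the IAO basis and charges are IAO charges, at B3LYP-D3(BJ)/def2-SVP. In these terms C4-O7 has covered 52% of the way to its product bond order at the transition state, and N3-C4 has covered 54% of the way to its product bond order. For the remaining bond, C1-O7 has covered 57% of the way to its product bond order. The imine bond shows a bond order of 1.45 for C1-N3. Averaged, the three forming and breaking bonds have made 54% of their change in bond order on average, and the calculation assigns a synchronicity of 0.97 at the transition state. As for the path itself, along the path the bonds change in one stage. Concerning the place of the saddle point, the blind forecast that the transition state would be central holds: this is a central transition state.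

That leaves your question about the height. The convention comes beforehand: unless something else is named, an energy here is an electronic energy at ωB97M-V/def2-TZVP on geometries from B3LYP-D3(BJ)/def2-SVP in the gas phase, and a barrier is counted from the minimum at the reactant end of the path. The two ends of the path are linked by a reaction energy in electronic energy between the minima at the two ends of the path at ωB97M-V/def2-TZVP//B3LYP-D3(BJ)/def2-SVP in the gas phase that comes to 9.6 kcal/mol. At this level and between these minima, the products lie further above the reactant than the forecaster expected. The climb to the four-membered saddle point comes out as a 71.1 kcal/mol barrier in electronic energy above the minimum at the reactant end of the path at ωB97M-V/def2-TZVP//B3LYP-D3(BJ)/def2-SVP in the gas phase. The blind forecast of 48.0 kcal/mol for the barrier in electronic energy above the minimum at the reactant end of the path at ωB97M-V/def2-TZVP//B3LYP-D3(BJ)/def2-SVP in the gas phase lies 23.1 kcal/mol under the calculated value.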